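Which bonds have to be broken, which have to change their order, and what barrier does the calculation give for the step `C[Si](C)(C)O[C:5]1=[CH:7][CH2:3][O:9][S@@:1](=O)[CH2:6]1>>C[Si](C)(C)O[C:5]([CH:7]=[CH2:3])=[CH2:6].O=[S:1]=[O:9]`? The step drawn here, read from left to right, is a retro-hetero-Diels-Alder loss of sulfur dioxide from a sultine to a diene. C6-S1 and C3-O9 have to break, and no new connection between atoms is made anywhere in the step. One reactant gives two products.

The reactant `C[Si](C)(C)O[C:5]1=[CH:7][CH2:3][O:9][S@@:1](=O)[CH2:6]1` is a six-membered ring, and read round the ring its atoms run S1, O9, C3, C7, C5, C6 and back to S1. C6 is a methylene carbon bonded to S1 and C5. C3 is a second methylene carbon, bonded to O9 and C7. C7 bears one hydrogen and is double-bonded to C5. S1 bears O9, C6 and a doubly bonded oxygen that has no label, and the drawing gives this sulfur a defined configuration. C5 carries the one substituent on the ring's carbons, a trimethylsilyloxy group. The three methyl groups of that group stand on silicon, and its silicon-oxygen and carbon-oxygen links appear unchanged on both sides of the arrow.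

Beside the two bonds that break, four bonds change their order. C6-C5 rises to a double bond. C7-C3 rises to a double bond. C5-C7 drops to a single bond. O9-S1 rises to a double bond.

The ring is gone in the products. The open chain `[CH2:3]=[CH:7][C:5](=[CH2:6])O[Si](C)(C)C` has new double bonds ending in the methylene carbons C3 and C6, and C5 still bears the trimethylsilyloxy group. In `O=[S:1]=[O:9]`, S1 bears no carbon and holds two doubly bonded oxygens, O9 among them.

Geometries from B3LYP-D3(BJ)/def2-SVP; on them electronic energies in the gas phase, barriers from the reactant at its lowest located minimum. The transition state computed for this step is the exo one; the endo one lies lower in energy. The barrier of this step: 19.0 kcal/mol at B3LYP/def2-SVP; 18.6 kcal/mol at B3LYP-D3(BJ)/def2-SVP; the move, -0.4 kcal/mol. Eight of ten of the 96 steps of its class computed alike show a move between -2.0 kcal/mol and +0.1 kcal/mol, with a median of -0.5 kcal/mol: this step lies inside that span. Between B3LYP/def2-SVP and B3LYP-D3(BJ)/def2-SVP the class's median move is small, -0.5 kcal/mol: on a next step of this class computed alike it is the allowance that counts: 1.5 kcal/mol around the barrier at B3LYP/def2-SVP with the median added, as in eight of ten or more of these steps. For this step too the sum came within the allowance: 18.5 kcal/mol, 0.1 kcal/mol from its barrier at B3LYP-D3(BJ)/def2-SVP; without the median added the miss is 0.4 kcal/mol; this step is itself among the 96 steps counted.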